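The groups on the reacting atoms can be read straight off the drawing: `O=c1o[cH:2][cH:6][cH:1][cH:7]1.C/[CH:8]=[CH:4]\CO>>C[C@H:8]1[C@@H:7]2C(=O)O[C@@H:2]([CH:6]=[CH:1]2)[C@H:4]1CO`. In the ring, C2 is bonded to the ring oxygen and C7 to the carbonyl carbon, while C6 and C1 between them carry only hydrogen. On the alkene, C8 bears the methyl group and C4 the hydroxymethyl group. Two bonds form, C7-C8 and C2-C4. C8-C4, C1-C7 and C2-C6 drop to single bonds, and C1-C6 rises to a double bond.

The step drawn here, read from left to right, is a Diels-Alder reaction of a 2-pyrone with an alkene.

From the structures one would expect neither partner to be strongly activated. The forecaster reasoned that the pyrone would also pay for losing the delocalization of its ring. The forecaster inferred a figure for the barrier from these costs.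

The two new bonds should differ as well. The forecaster reasoned that C2 would be the more electrophilic end of the diene because of its place beside the ring oxygen. It reasoned that the methyl group on C8 would make C4 the more nucleophilic carbon. The forecaster concluded that C2-C4 would change before C7-C8. The forecaster pictured both bonds partly formed at the transition state. It concluded that the transition state would be central. The path should run in one continuous stage with no intermediate plateau.

Now to the path. Here what follows is electronic energy at B3LYP-D3(BJ)/def2-SVP in the gas phase wherever nothing else is named, with each barrier counted from the complex of the two partners. By bond order is meant the Wiberg bond order in the IAO basis, by charge the IAO charge. The atoms to watch on the climb are the pairs C7, C8 and C2, C4.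

23% into the stretch of the path in which the bonds change, the electronic energy at B3LYP-D3(BJ)/def2-SVP in the gas phase stands at 17.6 kcal/mol above the complex of the two partners; C7-C8 is 2.53 Å long (bond order 0.12), C2-C4 is 2.39 Å long (0.14).

Where does the transition state lie? The transition state comes at 47% of the stretch of the path in which the bonds change. The blind forecast that the transition state would be central does not hold: judged by how far the bond changes have come, the transition state is early.

How high is the climb to it? The calculation finds a barrier of 25.2 kcal/mol in electronic energy above the complex of the two partners at ωB97M-V/def2-TZVP//B3LYP-D3(BJ)/def2-SVP in the gas phase. Along the path itself the climb comes out as a barrier of 23.6 kcal/mol in electronic energy above the complex of the two partners at B3LYP-D3(BJ)/def2-SVP in the gas phase. The blind forecast of 26.0 kcal/mol for the barrier in electronic energy above the complex of the two partners at B3LYP-D3(BJ)/def2-SVP in the gas phase lies 2.4 kcal/mol over the calculated value.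

Do the two new bonds change together or one after the other? C7-C8 is half changed at 57% of the stretch of the path in which the bonds change, and C2-C4 is half changed at 52% of that stretch. The blind forecast that C2-C4 would change before C7-C8 along the path has the numbers leaning its way: they put C2-C4 ahead, though not by enough on every measure for a firm call.

What shape does the path have as a whole? The forecast that the path would run in one stage holds: along the path the bonds change in one stage.

The bonds to read next are C7-C8 and C2-C4 once more.

97% into the stretch of the path in which the bonds change, the electronic energy at B3LYP-D3(BJ)/def2-SVP in the gas phase stands at 8.3 kcal/mol below the complex of the two partners; C7-C8 is 1.78 Å long (bond order 0.85), C2-C4 is 1.61 Å long (0.93).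

The point at 97% of that stretch is not the path's end: its energy stands 8.5 kcal/mol above the minimum at the product end of the path. The step as a whole has a reaction energy in electronic energy between the minima at the two ends of the path at B3LYP-D3(BJ)/def2-SVP in the gas phase that comes to -16.8 kcal/mol. This step's reaction energy is better taken from ωB97M-V/def2-TZVP, which on the same geometries gives -24.2 kcal/mol.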